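How high is the barrier of the step `CO[C:3](=[CH2:6])[O:5][CH2:1][C:2](c1cccc([N+](=O)[O-])c1)=[CH2:9]>>CO[C:3]([CH2:6][CH2:9][C:2](c1cccc([N+](=O)[O-])c1)=[CH2:1])=[O:5]`, and which number does the word barrier stand for?

C3 carries a methoxy group, O5 and the methylene end C6. O5 links C3 to the methylene carbon C1, and C1 is bonded to C2. C2 bears a benzene ring with a nitro group and the methylene end C9. As drawn, from left to right, this step is a Claisen-type [3,3]-sigmatropic rearrangement of an allyl vinyl or allyl aryl ether, sulfide or amine. C6-C9 forms and O5-C1 breaks. In the drawing C3-O5 and C1-C2 each rise to a double bond, while C6-C3 and C2-C9 each drop to a single bond. At the transition state the reacting atoms form a ring of six atoms, in a boat shape.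

The forecaster expected the step to be considerably downhill, more so than for a simple allyl vinyl ether. It reasoned that a carbon-oxygen pi bond would replace a carbon-carbon pi bond and that a strong carbon-carbon sigma bond would replace a weaker carbon-oxygen one. For the barrier, the forecaster reasoned that the methoxy group would stabilize positive character developing at C3. The forecaster judged the effect of the aryl group and the remote nitro group to be small. It expected eclipsing and poorer orbital overlap in the boat arrangement to push the barrier above that of a chair-like one.

Here the level is ωB97M-V/def2-TZVP//B3LYP-D3(BJ)/def2-SVP in the gas phase, energies are told in electronic energy and a barrier is measured from the reactant at its lowest located minimum, save where something else is named. The calculation gives a barrier of 26.7 kcal/mol above the reactant at its lowest located minimum, in electronic energy at ωB97M-V/def2-TZVP//B3LYP-D3(BJ)/def2-SVP in the gas phase. The blind forecast of 31.0 kcal/mol for the barrier in electronic energy above the reactant at its lowest located minimum at ωB97M-V/def2-TZVP//B3LYP-D3(BJ)/def2-SVP in the gas phase lies 4.3 kcal/mol over the calculated value.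

Zero-point energy is the vibrational energy that a molecule keeps even at absolute zero. With that term comes a barrier of 25.0 kcal/mol above the reactant at its lowest located minimum, in electronic energy with zero-point energy at ωB97M-V/def2-TZVP//B3LYP-D3(BJ)/def2-SVP in the gas phase. Enthalpy brings a barrier of 24.9 kcal/mol above the reactant at its lowest located minimum, in enthalpy at ωB97M-V/def2-TZVP//B3LYP-D3(BJ)/def2-SVP in the gas phase. The next kind of energy yields a barrier of 25.0 kcal/mol above the reactant at its lowest located minimum, in free energy (harmonic, 1 atm) at ωB97M-V/def2-TZVP//B3LYP-D3(BJ)/def2-SVP in the gas phase. The treatment of the low modes leads to a barrier of 25.1 kcal/mol above the reactant at its lowest located minimum, in free energy (low modes after Grimme, 1 atm) at ωB97M-V/def2-TZVP//B3LYP-D3(BJ)/def2-SVP in the gas phase. A change of standard state leads to a barrier of 25.0 kcal/mol above the reactant at its lowest located minimum, in free energy (harmonic, 1 M) at ωB97M-V/def2-TZVP//B3LYP-D3(BJ)/def2-SVP in the gas phase.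

Other levels can be applied to the same geometries. One set of structures, the saddle point and the minima on both sides as optimised at B3LYP-D3(BJ)/def2-SVP, gives a barrier in electronic energy above the reactant at its lowest located minimum in the gas phase of 22.6 kcal/mol at B3LYP-D3(BJ)/def2-SVP, 21.1 kcal/mol at B3LYP-D3(BJ)/def2-TZVP, 23.0 kcal/mol at PBE0-D3(BJ)/def2-TZVP, 25.7 kcal/mol at ωB97X-D/6-311+G(d,p) and 26.7 kcal/mol at ωB97M-V/def2-TZVP.

Two continuum models come last. The barrier, counted from the reactant at its lowest located minimum, falls by 1.3 kcal/mol on the way from the gas phase into a conductor-like polarizable continuum model of acetonitrile, at B3LYP-D3(BJ)/def2-SVP, in electronic energy. For the other solvent, the barrier, counted from the reactant at its lowest located minimum, moves by 0.7 kcal/mol on the way from the gas phase into a conductor-like polarizable continuum model of toluene, at B3LYP-D3(BJ)/def2-SVP, in electronic energy: the two values count as about the same.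

The step ends in a -37.7 kcal/mol reaction energy between the minima at the two ends of the path, in electronic energy at ωB97M-V/def2-TZVP//B3LYP-D3(BJ)/def2-SVP in the gas phase. The blind forecast of -28.0 kcal/mol for the reaction energy in electronic energy between the reactant and the product, each at its lowest located minimum at ωB97M-V/def2-TZVP//B3LYP-D3(BJ)/def2-SVP in the gas phase lies 8.2 kcal/mol over the calculated value.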